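The question: which bonds change in the step `FC(F)(F)[C:1]#[N+:5][S-:3].C[C:7]1=[CH:8]CCCC1=O>>C[C@@:7]12C(=O)CCC[C@@H:8]1[C:1](C(F)(F)F)=[N:5][S:3]2`, and what do two kinds of calculation give for its barrier?

C1-C8 and S3-C7 have to be made, C1-N5 drops to a double bond, and C8-C7 drops to a single bond; no bond breaks. The step drawn here, read from left to right, is a 1,3-dipolar cycloaddition of a nitrile sulfide to an alkene.

The nitrile sulfide `FC(F)(F)[C:1]#[N+:5][S-:3]` is a chain of three atoms: C1 is triple-bonded to N5, and N5 is bonded to S3. As drawn, N5 carries a formal positive charge and S3 a formal negative charge. C1 bears the trifluoromethyl group as its one substituent. The alkene `C[C:7]1=[CH:8]CCCC1=O` is a six-membered cyclic ketone, and its double bond C8-C7 stands directly next to the carbonyl carbon. C7 is the ring carbon joined to that carbonyl carbon, and it bears a methyl group. C8 bears one hydrogen and is joined to a ring methylene carbon. The two ends of the nitrile sulfide, C1 and S3, add across C8-C7: C1 bonds to C8, and S3 bonds to C7.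

The product `C[C@@:7]12C(=O)CCC[C@@H:8]1[C:1](C(F)(F)F)=[N:5][S:3]2` holds a new five-membered ring of C1, N5, S3, C7 and C8, fused to the six-membered ketone ring along C8-C7. Its drawing carries no formal charges. C7 now bears the methyl group, S3, the carbonyl carbon and C8. C8 now bears its hydrogen, C1, C7 and the ring methylene carbon. C1 bears the trifluoromethyl group, C8 and a double bond to N5.

On geometries from B3LYP-D3(BJ)/def2-SVP throughout: electronic energies in the gas phase, with barriers from the complex of the two partners. The two molecules first bind to a complex that lies 0.6 kcal/mol below them at B3LYP/def2-SVP; from the separated molecules the saddle point stands at 9.1 kcal/mol: the barriers here count from the complex, where the climb starts. The depth of the complex is no sharp number here: in a double-zeta basis close partners borrow each other's basis functions, and that lowers both the complex and the transition state by a few kcal/mol against the separated molecules. -3.2 kcal/mol: by so much this step's barrier moves from B3LYP/def2-SVP, 9.7 kcal/mol, to B3LYP-D3(BJ)/def2-SVP, 6.5 kcal/mol. The 667 steps of its class computed alike show -2.7 kcal/mol in the median for that change, eight of ten between -3.8 kcal/mol and -1.2 kcal/mol: this step lies inside that span. For a next step of this class computed alike: add the class's median to the barrier at B3LYP/def2-SVP and allow for 1.5 kcal/mol: in eight of ten or more of these steps the sum lay that near the barrier at B3LYP-D3(BJ)/def2-SVP. For this step too the sum came within the allowance: 7.0 kcal/mol, 0.5 kcal/mol from its barrier at B3LYP-D3(BJ)/def2-SVP; with nothing added the two barriers lie 3.2 kcal/mol apart; this step is one of the 667 steps counted.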